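`[CH:3]#[N+:2][CH2-:4].C[C:6](C)=[N:7]CC#N`

Bonds to make: C3-C6 and C4-N7, and none is drawn as breaking outright, in `[CH:3]#[N+:2][CH2-:4].C[C:6](C)=[N:7]CC#N>>C[C:6]1(C)[CH:3]=[N:2][CH2:4][N:7]1CC#N`. As drawn, from left to right, this step is a 1,3-dipolar cycloaddition of a nitrile ylide to an imine. Reading the partners for my notes: the ylide `[CH:3]#[N+:2][CH2-:4]` is a chain of three heavy atoms. C3 carries one hydrogen and a triple bond to N2, N2 carries the formal positive charge, and C4 is a methylene end with the formal negative charge. The imine `C[C:6](C)=[N:7]CC#N` has its double bond between C6 and N7. C6 bears two methyl groups, and N7 bears a cyanomethyl group. Both reacting carbons of the ylide are open to a new bond: C3 has only its hydrogen besides N2, and C4 has two hydrogens. C6-N7 drops to a single bond, and the triple bond at C3 is drawn double in the product. New in `C[C:6]1(C)[CH:3]=[N:2][CH2:4][N:7]1CC#N` is a neutral five-membered ring holding both nitrogens: C6 now bears C3, N7 and its two methyl groups, C3 keeps one hydrogen, and C4 is a methylene between N2 and N7. Electronic energies in the gas phase, barriers from the separated molecules; both levels on geometries from B3LYP-D3(BJ)/def2-SVP. At M06-2X/def2-TZVP this step's barrier is 6.4 kcal/mol, at ωB97M-V/def2-TZVP 6.3 kcal/mol: a move by -0.1 kcal/mol. The class's own record, 30 steps computed alike: a median move of -0.4 kcal/mol, eight of ten from -0.7 kcal/mol to -0.1 kcal/mol: this step lies at the upper edge of that span. For a next step computed alike expect the barrier at ωB97M-V/def2-TZVP within 0.3 kcal/mol of its barrier at M06-2X/def2-TZVP plus the class's median: eight of ten or more of the counted steps lay inside. For this step the sum of 6.4 kcal/mol and the median is 6.0 kcal/mol; the barrier at ωB97M-V/def2-TZVP is 6.3 kcal/mol, 0.3 kcal/mol away, within the allowance; without the median the distance is 0.1 kcal/mol; on this step the median added makes the miss larger, not smaller. This step is one of the 30 steps counted.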